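`[O:12]=[S:8](=[O:5])([n:3]1[c:2]([c:7]2[CH2:1]N(Cc2[n:9]1)C)-[c:4]1[c:10](ccc[cH:13]1)[F:6])c1ccccc1`

A: Look at what flanks the bond C2-C4: `[O:12]=[S:8](=[O:5])([n:3]1[c:2]([c:7]2[CH2:1]N(Cc2[n:9]1)C)-[c:4]1[c:10](ccc[cH:13]1)[F:6])c1ccccc1`.

B: Of the four atoms beside the axis, N3 bears a sulfonyl group, C7 belongs to a fused ring, C10 bears a fluorine and C13 bears a hydrogen. The sulfonyl sulfur S8 carries O5, O12 and a phenyl ring, and H1 sits on a methylene carbon of the fused ring, a pyrrolidine with a methyl group on its nitrogen.

A: C2, C7, N3 and N9 belong to a pyrazole ring, and C4, C10 and C13 belong to a benzene ring. Those aromatic rings are joined by that bond alone.

B: Where do our energies and shapes come from?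

A: The energies and geometries were computed with OrbMol v2 (a neural network potential).

B: What does the motion look like, with neighbours on both rings?

A: The benzene ring turns against the pyrazole ring about C2-C4. The step is a turn about the bond between two aromatic rings, by way of the flat form.

B: Which neighbours face each other at the crossing, and does the drawing offer a different pairing?

A: In the flat form N3 lines up with C13, and C7 with C10. A second flat form, N3 beside C10, was left out.

B: How far does the turn run from end to end, and does it reach the plane exactly?

A: The twist about C2-C4 goes from about 55° in the starting form to 3° at the top of the barrier and to about 55° in the final form. The torsion N3-C2-C4-C10 is 175° at the top of the barrier.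

B: Could oxygen on the sulfonyl group reach H13, and could the fluorine reach H1?

A: Where N3 passes C13, O5···H13 closes to 2.30 Å at the top of the barrier. Where C7 passes C10, H1···F6 closes to 2.31 Å at the top of the barrier.

B: Does the bond angle at C4 open to make room?

A: The angle C2-C4-C13 moves from 122° through 125° at the top of the barrier to 122°.

B: Does the sulfonyl group sit still while all this happens?

A: N3-S8 turns as well on the way: at the top of the barrier the torsion N9-N3-S8-O12 comes to -117°.

B: How large is the barrier, then, and what does the free energy add?

A: Gas-phase electronic energy is meant, measured from the first minimum, where nothing else is named. The passage runs through a saddle point 8.5 kcal/mol above the start in electronic energy. The path began from one starting conformer. The same passage carries a free energy barrier of 9.6 kcal/mol at 298 K (Grimme's treatment of low modes).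

B: Do the ends of the path sit level, and what does the return cost?

A: Counted from the start, the final form is 1.5 kcal/mol higher in electronic energy, and the final form faces a return barrier of 7.0 kcal/mol in electronic energy. The free energy of the step at 298 K comes to 0.8 kcal/mol.

B: What stands behind these energies?

A: The potential approximates ωB97M-V with def2-TZVPD.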